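`C[C:1]1(C)[CH2:6][C:9](=O)[N:3]1c1ccccc1F`

Notes to self on one saddle point and the several numbers it carries.

The reactant is a four-membered ring. Going round it: C1 carries two methyl groups, C6 is a plain methylene, C9 is the carbonyl carbon, and N3 carries a phenyl ring with fluorine on the carbon next to the point of attachment. N3 closes the ring back to C1.

The step as drawn: `C[C:1]1(C)[CH2:6][C:9](=O)[N:3]1c1ccccc1F>>C[C:1](C)=[CH2:6].O=[C:9]=[N:3]c1ccccc1F`. As drawn, from left to right, this step is a [2+2] cycloreversion of a beta-lactam to an alkene and an isocyanate.

Reading the two sides against each other, C6-C9 breaks and C1-N3 breaks. C1 and C6 leave as one molecule, with its two methyl groups still on C1. N3 and C9 leave as the other, with the fluorinated ring still on N3. C6-C1 rises to a double bond, and N3-C9 rises to a double bond.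

How high is the saddle point between these two sides? How does that height change with the kind of energy quoted? From where is it counted? And where does the step end, measured from the reactant?

Energies are given in electronic energy at ωB97M-V/def2-TZVP//B3LYP-D3(BJ)/def2-SVP in the gas phase and a barrier is counted from the reactant at its lowest located minimum, unless something else is named. On that convention the step carries a 48.5 kcal/mol barrier at ωB97M-V/def2-TZVP//B3LYP-D3(BJ)/def2-SVP in the gas phase, in electronic energy, above the reactant at its lowest located minimum.

Now the kinds of energy, one at a time. Zero-point energy comes in next, giving a 45.1 kcal/mol barrier at ωB97M-V/def2-TZVP//B3LYP-D3(BJ)/def2-SVP in the gas phase, in electronic energy with zero-point energy, above the reactant at its lowest located minimum. Going on to enthalpy, the step carries a 45.8 kcal/mol barrier at ωB97M-V/def2-TZVP//B3LYP-D3(BJ)/def2-SVP in the gas phase, in enthalpy, above the reactant at its lowest located minimum. The free energy comes out as a 43.5 kcal/mol barrier at ωB97M-V/def2-TZVP//B3LYP-D3(BJ)/def2-SVP in the gas phase, in free energy (harmonic, 1 atm), above the reactant at its lowest located minimum.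

The treatment of low modes after Grimme gives each vibration an entropy between that of a harmonic oscillator and that of a free rotor, nearer the rotor the softer the vibration, while zero-point energy and enthalpy stay harmonic. With that treatment the step carries a 44.1 kcal/mol barrier at ωB97M-V/def2-TZVP//B3LYP-D3(BJ)/def2-SVP in the gas phase, in free energy (low modes after Grimme, 1 atm), above the reactant at its lowest located minimum.

The standard state is the last thing to change on this ladder. The harmonic treatment then gives a 43.5 kcal/mol barrier at ωB97M-V/def2-TZVP//B3LYP-D3(BJ)/def2-SVP in the gas phase, in free energy (harmonic, 1 M), above the reactant at its lowest located minimum. The low-mode treatment gives a 44.1 kcal/mol barrier at ωB97M-V/def2-TZVP//B3LYP-D3(BJ)/def2-SVP in the gas phase, in free energy (low modes after Grimme, 1 M), above the reactant at its lowest located minimum.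

Next, the starting point of the count. The left side of the reaction is a single molecule, and the path has a minimum at that end, which is a starting point of its own. Counting from there, the step carries a 48.5 kcal/mol barrier at ωB97M-V/def2-TZVP//B3LYP-D3(BJ)/def2-SVP in the gas phase, in electronic energy, above the minimum at the reactant end of the path.

Last, where the step leads. The step shows a reaction energy of 17.1 kcal/mol at ωB97M-V/def2-TZVP//B3LYP-D3(BJ)/def2-SVP in the gas phase, in electronic energy, between the minima at the two ends of the path. The calculation also finds a reaction energy of 15.8 kcal/mol at B3LYP-D3(BJ)/def2-SVP in the gas phase, in electronic energy, between the minima at the two ends of the path.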